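How far along its path does the saddle point of the step `c1ccc(/[CH:1]=[CH:9]/[CH2:6][SiH3:3])nc1>>c1ccc([C@H:1]([SiH3:3])[CH:9]=[CH2:6])nc1` lie, and how does that place go with the reaction energy, inside its class and from class to class?

The bonds to be made and broken at silicon are two: Si3-C1 forms and Si3-C6 breaks. The step drawn here, read from left to right, is a 1,3-silyl shift of an allylsilane.

The reactant is `[SiH3:3][CH2:6]/[CH:9]=[CH:1]/c1ccccn1` and the product is `[CH2:6]=[CH:9][C@@H:1]([SiH3:3])c1ccccn1`. In the reactant, Si3 is a silicon atom carrying three hydrogens, and its remaining bond goes to C6. C6 is a methylene carbon with two hydrogens, joined to Si3 and to C9. C9 carries one hydrogen and is double-bonded to C1. C1 carries one hydrogen and the pyridine ring, attached through the ring carbon next to the ring nitrogen. The atoms C6, C9 and C1 make up a three-carbon allyl chain, with silicon on one end and the pyridine ring on the other.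

In the product, Si3 stands on C1. The silyl group has moved from one end of the three-carbon chain to the other, and its three hydrogens go with it. No hydrogen changes its place anywhere in the step. In the same step, C6-C9 rises to a double bond and C9-C1 drops to a single bond. C6 is now the terminal methylene carbon of a vinyl group, and C9 is the inner carbon of that group, still with its one hydrogen.

C1 now carries four different groups: its hydrogen, the silyl group, the pyridine ring and the vinyl group made of C9 and C6. It is a stereocentre in the product, drawn with one defined configuration, whereas in the reactant it is an alkene carbon.

As for what stands at the reacting atoms, the pyridine ring sits directly on C1, the carbon that receives silicon. C6, the carbon that gives silicon up, has no substituent beyond its two hydrogens. C9, the middle carbon, is bonded to neither the ring nor silicon on either side. The pyridine ring has six ring atoms, five carbons and one nitrogen, and none of its bonds is among those that change. Reactant and product are neutral as drawn, with the same atoms on both sides.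

A bond's progress is the share made of its change in Wiberg bond order from end to end of the path; the energies, electronic, in the gas phase, at B3LYP-D3(BJ)/def2-SVP, count from the minimum at the reactant end of the path. The barrier comes to 45.2 kcal/mol, the reaction energy to +6.0 kcal/mol. At the saddle point Si3-C1 measures 2.36 Å (bond order 0.23) and Si3-C6 measures 2.41 Å (bond order 0.22). 52%: so far, on the mean, the two forming and breaking bonds have come at the saddle point; over 45 steps of the class, computed alike, the median is 52%, and the middle eight tenths run from 50% to 54%: this step lies inside that span. Up to a reaction energy of +4.2 kcal/mol, their median, these steps make up the less uphill half, with saddle points at a median of 51%; the other half at 53%: in this class the bonds have come less far at the saddle points of the less uphill steps; this step is of the more uphill half. Its class beside two others computed alike, in the order of their median reaction energies; each gives that median and the median of how far the bonds have come at the saddle points: a 1,3-dipolar cycloaddition of a nitrile imine to an alkyne, 151 steps: -107.7 kcal/mol, 15%; a [2+2] cycloaddition of a ketene with an alkene to a cyclobutanone, 53 steps: -28.4 kcal/mol, 41%; this step's class, 45 steps: +4.2 kcal/mol, 52%. Over the steps of this step's class the bond in Si3-C1's place is the further along at the saddle point in 0 of every 100, the one in Si3-C6's place in 100; in 0 the two are level or no call can be made; in this step Si3-C6 is the further along. On a next step of this step's class allow for 2 points to either side of the class's median: eight of ten or more of its steps lie within that; less far the less uphill that next step is.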